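What is the barrier of this step, and what is to be allowed for on a next step of its class? In `C=[CH:4][CH2:9][C:2](=O)[NH2:7]>>O=[C:2]=[CH2:9].C=[CH:4][NH2:7]`, a vinyl group and a carbonyl group sit on the methylene carbon C9, and the carbonyl carbon C2 carries an amino group, N7. The bonds that change in this step: a carbon-nitrogen bond forms, a carbon-carbon bond breaks, a carbon-nitrogen bond breaks and a carbon-carbon single bond becomes a double bond; the members of its class, steps that start from one molecule, drawn from two public data sets and recomputed here, share this pattern. For the class it counts which bonds change and which of them share an atom, nothing else in the molecule; no member has more than 10 non-hydrogen atoms.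

The reactant `C=[CH:4][CH2:9][C:2]([NH2:7])=O` is a primary amide. C2 bears the carbonyl oxygen, the nitrogen N7 with its two hydrogens, and C9. C9 carries two hydrogens and links C2 to C4. C4 is the inner carbon of the vinyl group: it bears one hydrogen and a double bond to the unlabelled terminal methylene carbon. N7 and C4 stand apart in the reactant, with C2 and C9 between them. Four atoms take part: C2, C9, C4 and N7. C2-N7 breaks. N7-C4 forms. C9-C4 breaks, and the vinyl group passes from C9 to N7. C9-C2 rises to a double bond. At the saddle point the reacting atoms form a ring of four atoms. One molecule gives two. In ketene, `[CH2:9]=[C:2]=O`, C2 now bears the oxygen and C9 by two double bonds. In vinylamine, `C=[CH:4][NH2:7]`, N7 now bears the vinyl group.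

Counted from the minimum at the reactant end of the path: electronic energies, gas phase, geometries from B3LYP-D3(BJ)/def2-SVP throughout. +0.1 kcal/mol: by so much this step's barrier moves from M06-2X/def2-TZVP, 93.8 kcal/mol, to ωB97M-V/def2-TZVP, 93.9 kcal/mol. Of its class 419 steps are computed alike: for them that move has a median of +0.1 kcal/mol, and eight of ten lie between -1.2 kcal/mol and +1.2 kcal/mol: this step lies inside that span. A small median move, +0.1 kcal/mol: the allowance is what to mind; the barrier at ωB97M-V/def2-TZVP of a next step computed alike is estimated by its barrier at M06-2X/def2-TZVP with the class's median added, give or take 1.3 kcal/mol: it held in eight of ten or more of these steps. This step itself: 93.8 kcal/mol at M06-2X/def2-TZVP against 93.9 kcal/mol at ωB97M-V/def2-TZVP, 0.1 kcal/mol apart; with the median added 93.9 kcal/mol, 0.0 kcal/mol apart: within the allowance. The 419 steps counted include this step.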